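Notes to self on the fragmentation of `C/C(O)=N/C=O` into `CC#N` and `O=CO`. Labelled version, to keep the atoms apart: `C/[C:3](=[N:5]/[CH:4]=O)[OH:1]>>C[C:3]#[N:5].O=[CH:4][OH:1]`.

What sits where, read off the drawing. C3 carries a methyl group, the hydroxyl oxygen O1 and a double bond to N5. N5 is joined on its other side to C4, the formyl carbon, which bears one hydrogen and a carbonyl oxygen. So O1, C3, N5 and C4 form a chain in that sequence, and O1 and C4 are its two ends. In the products O1 has moved with its hydrogen onto C4, the methyl group stays on C3, and C3 and N5 end up as the cyano group.

Bond bookkeeping. C4-O1 forms. C4-N5 breaks. C3-O1 breaks. The C3-N5 bond is drawn double on the left and triple on the right. The reacting atoms make a ring of four at the transition state.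

Now the guess from the structures alone, set down ahead of any number. The forecaster reasoned that the formyl carbonyl makes C4 a good acceptor for the incoming oxygen. It reasoned that C4 could take up O1 while the imidate carbon still keeps it, so that C4-O1 would change before C3-O1. The forecaster pictured a path in two stages, and it thought that C3-O1 and C4-N5 would come apart in the second one. The transition state was expected to be late. On the height, the forecaster argued that two strong bonds have to be cut, and it expected lone pairs on nitrogen and oxygen to help and keep the barrier below that of a pure four-electron ring opening.

Conventions, needed from here on: barriers are counted from the minimum at the reactant end of the path; unless something else is named they are given in electronic energy, in the gas phase, at B3LYP-D3(BJ)/def2-SVP. Also, the charges are IAO charges and the bond orders are of Wiberg's kind, in the IAO basis.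

Along the path, the place to look is the top, where all three distances in the ring count: at 71% of the stretch of the path in which the bonds change the electronic energy at B3LYP-D3(BJ)/def2-SVP in the gas phase is 72.2 kcal/mol above the minimum at the reactant end of the path, with C4-O1 at 1.70 Å (bond order 0.55), C4-N5 at 1.81 Å (0.47), C3-O1 at 1.81 Å (0.42). That top is the saddle point itself, giving a barrier in electronic energy above the minimum at the reactant end of the path at B3LYP-D3(BJ)/def2-SVP in the gas phase that comes to 72.2 kcal/mol. A single-point check on the same geometry yields a barrier in electronic energy above the minimum at the reactant end of the path at ωB97M-V/def2-TZVP//B3LYP-D3(BJ)/def2-SVP in the gas phase that comes to 68.6 kcal/mol. For the height, then: the blind forecast of 40.0 kcal/mol for the barrier in electronic energy above the minimum at the reactant end of the path at B3LYP-D3(BJ)/def2-SVP in the gas phase came out 32.2 kcal/mol too low.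

Where on the path does that saddle point lie, judged by the bonds? The blind forecast that the transition state would be late does not hold: judged by how far the bond changes have come, the transition state is central.

Next question: do the two bonds that are cut go separately? The computed path says that along the path C3-O1 and C4-N5 change together. As to the sequence of the two bonds to O1, the blind forecast that C4-O1 would change before C3-O1 along the path stays open: the calculation does not settle it. Concerning the overall shape of the path, the forecast that the path would run in two stages does not hold: the path runs in one stage.

Last thing to look at is the product end, to see what remains of the ring once formic acid and the nitrile are nearly distinct molecules: at 97% of the stretch of the path in which the bonds change the electronic energy at B3LYP-D3(BJ)/def2-SVP in the gas phase is 37.4 kcal/mol above the minimum at the reactant end of the path, with C4-O1 at 1.40 Å (bond order 0.99), C4-N5 at 2.18 Å (0.08), C3-O1 at 2.25 Å (0.03).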